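Two bonds have to change in `CC/[CH:5]=[CH:4]/[O:1][CH2:6][C:9]#[CH:3]>>CC[C@H:5]([CH:3]=[C:9]=[CH2:6])[CH:4]=[O:1]`: C5-C3 has to be made and O1-C6 has to be broken. What do you see on the left? O1 holds two carbons, C4 and C6. C4 is double-bonded to C5, which carries an ethyl group. C6 is a methylene joined to C9, and C9 is triple-bonded to the terminal carbon C3. Now walk along that chain: C5, C4, O1, C6, C9, C3. The new bond joins its two ends, so the reacting atoms form a ring of six atoms at the transition state.

What happens to the bonds in between? Read them off the right-hand structure. C4-O1 rises to a double bond, and C5-C4 drops to a single bond. C6-C9 gains double-bond character, and C9-C3 drops from a triple to a double bond.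

As drawn, from left to right, this step is a propargyl Claisen-type [3,3]-sigmatropic rearrangement to an allene.

So here are your questions. How high is the climb to the saddle point? And when somebody says "the barrier", which number do they mean? One saddle point can carry several numbers, all of them correct, so you must always say which one you are quoting.

Let us fix the terms. Energies are given in electronic energy at ωB97M-V/def2-TZVP//B3LYP-D3(BJ)/def2-SVP in the gas phase, unless something else is named, and a barrier is counted from the reactant at its lowest located minimum. For this saddle point, the calculation arrives at a barrier in electronic energy above the reactant at its lowest located minimum at ωB97M-V/def2-TZVP//B3LYP-D3(BJ)/def2-SVP in the gas phase that comes to 31.1 kcal/mol.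

Now keep the structures and change the method. What becomes of the number? On the geometries optimised at B3LYP-D3(BJ)/def2-SVP, the saddle point's and those of the minima on both sides, the barrier in electronic energy above the reactant at its lowest located minimum in the gas phase comes to 26.8 kcal/mol at B3LYP-D3(BJ)/def2-SVP, 27.1 kcal/mol at B3LYP/6-31G(d), 27.9 kcal/mol at PBE0-D3(BJ)/def2-SVP, 30.7 kcal/mol at ωB97X-D/6-311+G(d,p) and 31.1 kcal/mol at ωB97M-V/def2-TZVP.

Next, take each of two methods against the one that supplied the geometries. Going from B3LYP-D3(BJ)/def2-SVP to B3LYP/6-31G(d)//B3LYP-D3(BJ)/def2-SVP, in electronic energy in the gas phase, moves the barrier, counted from the reactant at its lowest located minimum, by 0.3 kcal/mol, which counts as about the same. Going from B3LYP-D3(BJ)/def2-SVP to ωB97X-D/6-311+G(d,p)//B3LYP-D3(BJ)/def2-SVP, in electronic energy in the gas phase, raises the barrier, counted from the reactant at its lowest located minimum, by 3.9 kcal/mol.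

And where does the step lead, once you are over the saddle point? The step has a reaction energy in electronic energy between the minima at the two ends of the path at B3LYP-D3(BJ)/def2-SVP in the gas phase that comes to -24.1 kcal/mol. It also has a reaction energy in electronic energy between the minima at the two ends of the path at ωB97M-V/def2-TZVP//B3LYP-D3(BJ)/def2-SVP in the gas phase that comes to -23.0 kcal/mol.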